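Problem: for the rearrangement `[H]/N=[C:6](\N)[CH:3](C)[C:2](N)=[CH2:5]>>[H]/N=[C:6](\N)[CH2:5]/[C:2](N)=[CH:3]/C`, how high is the barrier, and what is the reaction energy? The convention of the answer is this: the level is B3LYP-D3/TZVP in the gas phase and the energies are given in electronic energy, unless something else is named; a barrier is counted from the reactant as the data set optimised it on its own. The saddle point and the energies, at B3LYP-D3/TZVP, come from the RGD1 data set, which assigned the saddle point to this reaction with a trained classifier and reports no path followed from it at a DFT level; ours, on the data set's geometries, are the bond orders and charges, at B3LYP-D3(BJ)/def2-SVP. The data set lists this step in the opposite direction: the side told here as the reactant is the one that it lists as the product, and the barrier told here is counted from the data set's own energies of the saddle point and of that side.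

Solution. Begin with the drawn structures. In the reactant `[H]/N=[C:6](\N)[CH:3](C)[C:2](N)=[CH2:5]` the amidine carbon C6 is bonded to C3, a carbon that also bears a methyl group and one hydrogen. C3 is bonded to C2, which carries an amino group and a double bond to the terminal methylene carbon C5. In the product `[H]/N=[C:6](\N)[CH2:5]/[C:2](N)=[CH:3]/C` the same amidine carbon stands on C5, which is now a saturated methylene group, and the double bond lies between C2 and C3. Four bonds therefore differ between the two pictures. C6-C3 breaks. C5-C6 forms. C5-C2 drops to a single bond. C2-C3 rises to a double bond. The amidine group keeps both of its nitrogen atoms on either side, and the amino group on C2 and the methyl group on C3 stay where they are. The step is a shift of a carbon substituent from one end of a three-carbon frame to the other, and the reacting atoms C3, C2, C5 and C6 make up a ring of four atoms at the saddle point.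

The first question is what such a saddle point costs. The forecaster reasoned that a one-step shift with C6 bridging both ends of the frame would lack good orbital overlap and should be costly. It reasoned that the trigonal migrating carbon could not readily use a back lobe, so that the bridge would be forced into a tight four-membered arrangement. The forecaster thought that the amino group on C2 and the two nitrogens on C6 might take up some of the charge separation, but it expected only limited help from them, since to the forecaster a carbon fragment was a poor leaving group. Its barrier was therefore expected to be high, though softened by these effects.

The calculation gives a barrier in electronic energy at B3LYP-D3/TZVP in the gas phase (above the reactant as the data set optimised it on its own) that comes to 79.6 kcal/mol. On the height of the barrier: the blind forecast of 45.0 kcal/mol for the barrier in electronic energy at B3LYP-D3/TZVP in the gas phase (above the reactant as the data set optimised it on its own) came out 34.6 kcal/mol too low.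

The second question is how the two sides compare in energy. For this the calculation gives a reaction energy in electronic energy at B3LYP-D3/TZVP in the gas phase (between the molecules of the two sides, each as the data set optimised it on its own) that comes to -0.7 kcal/mol. For the way back it gives a reverse barrier in electronic energy at B3LYP-D3/TZVP in the gas phase (above the product as the data set optimised it on its own) that comes to 80.4 kcal/mol.

The third question is what the four-membered ring looks like at the saddle point. The forecaster expected both partial bonds to C6 to be long and close to one another in length. It reasoned that the breaking bond should be the slightly shorter one, because it expected the product to be a little more stable than the reactant.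

The calculated geometry has C6-C3 at 1.69 Å and C5-C6 at 1.71 Å at the transition state. On the breaking bond: the forecast of 2.12 Å for C6-C3 came out 0.43 Å too long. On the forming bond: the forecast of 2.20 Å for C5-C6 came out 0.49 Å too long.

The last question is how much bonding C6 has to each end of the frame in that one picture, and what has become of the frame itself. A word on terms: by bond order is meant the Wiberg bond order in the IAO basis, by charge the IAO charge, at B3LYP-D3(BJ)/def2-SVP on the data set's geometries. For the two bonds to the migrating carbon the calculation gives a bond order of 0.77 for C6-C3 at the transition state and a bond order of 0.74 for C5-C6. For the frame it gives a bond order of 1.13 for C5-C2 and a bond order of 1.08 for C2-C3. On the share of its change that each bond to C6 shows: C6-C3 stands at 19% of its change in bond order, and C5-C6 stands at 76% of its change in bond order. On the position of the saddle point between the two sides: the transition state is central. The charges show how the electrons are spread over the ring: the calculation gives C6 with a charge of 0.28 e at the transition state, C5 with a charge of -0.31 e and C3 with a charge of -0.16 e.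

Answer: a barrier of 79.6 kcal/mol in electronic energy at B3LYP-D3/TZVP in the gas phase (above the reactant as the data set optimised it on its own); a reaction energy of -0.7 kcal/mol in electronic energy at B3LYP-D3/TZVP in the gas phase (between the molecules of the two sides, each as the data set optimised it on its own).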